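Let us put the reaction on the board as drawn: `C[C:9](=[CH2:8])[C:4](F)=[CH2:1].CCC/[CH:3]=[N:5]/C>>CCC[C@@H:3]1[CH2:8][C:9](C)=[C:4](F)[CH2:1][N:5]1C`. The diene `[CH2:8]=[C:9](C)[C:4](=[CH2:1])F` has a methyl group on C9 and a fluorine on C4, with methylene ends at C8 and C1. The imine `CCC/[CH:3]=[N:5]/C` has a propyl group on C3 and a methyl group on N5. Two bonds form, C8-C3 and C1-N5, and they close a six-membered ring. In the drawn product C9-C4 rises to a double bond, while C8-C9, C4-C1 and C3-N5 each drop to a single bond.

Now we swap one group. The second imine, `C/[N:5]=[CH:3]/C1OCCO1`, has a 1,3-dioxolan-2-yl group on C3 in place of the propyl group, and the diene stays as it is. The group that varies stands on C3, an atom that gains a bond, and one atom away from N5, which gains a bond as well. Its carbon joined to C3 carries the two oxygens of a five-membered ring.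

What would we say from these drawings alone? The forecaster reasoned that a propyl chain would give the imine no electronic help. The forecaster expected the two oxygens of the other group to pull density inductively out of the carbon-nitrogen double bond. That pull should make C3 a stronger electrophile toward C8. The forecaster expected the size of that group to offset part of the gain. The forecaster concluded that the 1,3-dioxolan-2-yl member would have the lower barrier and estimated the gap.

Unless something else is named, an energy here is an electronic energy at ωB97M-V/def2-TZVP on geometries from B3LYP-D3(BJ)/def2-SVP in the gas phase and a barrier is counted from the separated molecules. Each member's transition state is the endo one; the exo paths are not compared here. The blind forecast that the 1,3-dioxolan-2-yl member would have the lower barrier holds: the barrier in electronic energy above the separated molecules at ωB97M-V/def2-TZVP//B3LYP-D3(BJ)/def2-SVP in the gas phase for the propyl member, 29.1 kcal/mol, is higher than that for the 1,3-dioxolan-2-yl member, 26.4 kcal/mol. In the calculation, the barrier in electronic energy above the separated molecules at ωB97M-V/def2-TZVP//B3LYP-D3(BJ)/def2-SVP in the gas phase of the propyl member lies 2.7 kcal/mol above that of the 1,3-dioxolan-2-yl member. As for the size of that gap, the blind forecast of 2.0 kcal/mol for the gap by which the 1,3-dioxolan-2-yl member would lie below the other, both barriers taken in electronic energy above the separated molecules at ωB97M-V/def2-TZVP//B3LYP-D3(BJ)/def2-SVP in the gas phase, came out 0.7 kcal/mol too small, which counts as a hit.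

We turn to the two transition states and look at the atoms that react. To read them, we note that the bond orders are of Wiberg's kind, in the IAO basis and the charges are IAO charges, at B3LYP-D3(BJ)/def2-SVP. The transition state is central in both members. The group that varies stands on C3, and C8-C3 is the bond we ask about next. C8-C3 at the transition state of the propyl member, 2.16 Å, is longer than that bond at the transition state of the 1,3-dioxolan-2-yl member, 2.11 Å. Now we step across to the other new bond, C1-N5, which ends on the neighbour of C3. C1-N5 at the transition state of the propyl member, 2.08 Å, is shorter than that bond at the transition state of the 1,3-dioxolan-2-yl member, 2.15 Å. Holding the two bonds of one member against each other, C1-N5 and C8-C3 are about equally far along at the transition state of the propyl member.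

What charge sits on the two imine atoms at these saddle points? The charge on C3 at the transition state of the 1,3-dioxolan-2-yl member, -0.02 e, is more negative than that at the transition state of the propyl member, 0.02 e. At the nitrogen end, the charge on N5 at the transition state of the propyl member, -0.27 e, is more positive than that at the transition state of the 1,3-dioxolan-2-yl member, -0.30 e. On the two ends of the diene, the two members are about the same in the charge on C8 and the charge on C1, all at the transition state.

Where does the step end? The reaction energy in electronic energy between the separate, relaxed molecules of the two sides at ωB97M-V/def2-TZVP//B3LYP-D3(BJ)/def2-SVP in the gas phase for the propyl member, -32.7 kcal/mol, is higher than that for the 1,3-dioxolan-2-yl member, -35.2 kcal/mol.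

Does the C1-N5 distance at the transition state go along with the barrier in this pair?

In this pair the lower barrier in electronic energy above the separated molecules at ωB97M-V/def2-TZVP//B3LYP-D3(BJ)/def2-SVP in the gas phase goes with the longer C1-N5 distance at the transition state.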